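The bonds that have to be made and broken are read from the reaction as drawn, `CC(=O)[C@@:8]12[CH:2]=[CH:11][C@@H:7]([CH2:5][CH2:3]1)[C:9](C#N)=[C:6]2C#N>>CC(=O)[c:8]1[cH:2][cH:11][cH:7][c:9](C#N)[c:6]1C#N.[CH2:5]=[CH2:3]`. The step drawn here, read from left to right, is a retro-Diels-Alder loss of an alkene from a bicyclooctadiene to an arene. Two bonds break, C8-C3 and C7-C5, and the drawing shows no bond forming between atoms that are apart in the reactant. The reactant is a bicyclic diene whose bridgehead carbons, C8 and C7, are joined by three two-carbon bridges: C2-C11 and C9-C6, each drawn with a double bond, and the methylene pair C3 and C5, with C3 on C8 and C5 on C7. C8 carries the acetyl group and C7 one hydrogen. C6 and C9 each carry a cyano group, and C2 and C11 each carry one hydrogen. The six carbons C8, C2, C11, C7, C9 and C6 make up the benzene ring of one product, and C3 and C5 make up ethene, the other. C5-C3 rises to a double bond. C8-C2, C8-C6, C11-C7 and C7-C9, drawn single in the reactant, gain double-bond character in the arene, and C2-C11 and C9-C6, drawn double in the reactant, become bonds of that ring. Barriers are heights above the reactant at its lowest located minimum; nothing was optimised in a solvent model: the gas-phase geometries are kept, and the energy in such a model is computed on them as they are; the level is B3LYP-D3(BJ)/def2-SVP throughout, and the kind of energy is electronic. This step has a barrier of 27.8 kcal/mol in the gas phase and one of 26.9 kcal/mol in a conductor-like polarizable continuum model of acetonitrile: the change of medium shifts the barrier by -0.9 kcal/mol. Across the 158 steps counted in this class, this change of medium moves the barrier by -0.7 kcal/mol in the median; -1.2 kcal/mol to -0.1 kcal/mol covers eight of ten steps; this step is one of the counted; it lies within that span. With a further step of the class in view, take 0.7 kcal/mol off the value in the gas phase, and the result estimates that step's barrier in the conductor-like model of acetonitrile; the margin on that is 0.6 kcal/mol, the span's greatest distance from the median; what the margin covers is the shift's spread among the counted steps, not a model's error; at 0.6 kcal/mol the margin is over half of the median's 0.7 kcal/mol: the rule says which way the barrier shifts rather than how far. Worked through for this step, 27.8 kcal/mol less 0.7 kcal/mol equals 27.1 kcal/mol, beside 26.9 kcal/mol computed in the conductor-like model of acetonitrile; the gap, 0.2 kcal/mol, lies inside the margin; the barrier in the gas phase, left as it is, lies 0.9 kcal/mol from the value computed in the conductor-like model of acetonitrile. On the same geometries the more reliable ωB97M-V/def2-TZVP gives this step a gas-phase barrier of 35.1 kcal/mol.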